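Notes to self on what "the barrier" means for `CC(C)(C)/[CH:5]=[N+:9](/C)[O-:4].[CH2:2]=[CH2:1]>>CC(C)(C)[C@@H:5]1[N:9](C)[O:4][CH2:1][CH2:2]1`. Read the structures as drawn. In `CC(C)(C)/[CH:5]=[N+:9](/C)[O-:4]` the carbon C5 carries a tert-butyl group and one hydrogen, N9 carries a methyl group and the formal positive charge, and O4 carries the formal negative charge. The partner `[CH2:2]=[CH2:1]` has only hydrogens on C1 and C2. C5-C2 forms and O4-C1 forms, which closes the ring of `CC(C)(C)[C@@H:5]1[N:9](C)[O:4][CH2:1][CH2:2]1`. At the saddle point the reacting atoms form a ring of five atoms.

The forecaster reasoned that an alkene with no substituents would give the dipole no special electronic help. It reasoned that the tert-butyl group on C5 would add some cost to the approach, and that this cost should stay small with so small a partner. For the reaction energy the forecaster argued that two pi bonds would be traded for two sigma bonds, and that a charge-separated dipole would become a neutral ring, so a strong release of energy was expected.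

Convention before any energy: barriers are counted from the separated molecules; unless something else is named they are given in electronic energy, in the gas phase, at M06-2X/def2-TZVP//B3LYP-D3(BJ)/def2-SVP. For the saddle point the calculation gives a barrier of 16.1 kcal/mol in electronic energy above the separated molecules at M06-2X/def2-TZVP//B3LYP-D3(BJ)/def2-SVP in the gas phase. On the height of the climb, the blind forecast of 14.0 kcal/mol for the barrier in electronic energy above the separated molecules at M06-2X/def2-TZVP//B3LYP-D3(BJ)/def2-SVP in the gas phase came out 2.1 kcal/mol too low. The other side of the step comes out as a -32.7 kcal/mol reaction energy in electronic energy between the separate, relaxed molecules of the two sides at M06-2X/def2-TZVP//B3LYP-D3(BJ)/def2-SVP in the gas phase. The blind forecast of -34.0 kcal/mol for the reaction energy in electronic energy between the separate, relaxed molecules of the two sides at M06-2X/def2-TZVP//B3LYP-D3(BJ)/def2-SVP in the gas phase came out 1.3 kcal/mol too low, which counts as a hit.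

Now the kinds of energy, one at a time, same saddle point throughout. With the vibrational ground level included I get a barrier of 18.2 kcal/mol in electronic energy with zero-point energy above the separated molecules at M06-2X/def2-TZVP//B3LYP-D3(BJ)/def2-SVP in the gas phase. Next in line is a barrier of 17.0 kcal/mol in enthalpy above the separated molecules at M06-2X/def2-TZVP//B3LYP-D3(BJ)/def2-SVP in the gas phase. The step to free energy is the one to remember: going from electronic energy to free energy (harmonic, 1 atm) at B3LYP-D3(BJ)/def2-SVP in the gas phase raises the barrier, counted from the separated molecules, by 13.6 kcal/mol. The resulting value is a barrier of 29.7 kcal/mol in free energy (harmonic, 1 atm) above the separated molecules at M06-2X/def2-TZVP//B3LYP-D3(BJ)/def2-SVP in the gas phase.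

Reminder on low modes after Grimme: each vibration's entropy is placed between that of a harmonic oscillator and that of a free rotor, closer to the rotor the softer the vibration, while zero-point energy and enthalpy stay harmonic. Treated that way, the step has a barrier of 29.9 kcal/mol in free energy (low modes after Grimme, 1 atm) above the separated molecules at M06-2X/def2-TZVP//B3LYP-D3(BJ)/def2-SVP in the gas phase. Changing the standard state as well leaves a barrier of 28.0 kcal/mol in free energy (low modes after Grimme, 1 M) above the separated molecules at M06-2X/def2-TZVP//B3LYP-D3(BJ)/def2-SVP in the gas phase.

Last question: from where is the count started? With the other starting point the calculation finds a barrier of 19.5 kcal/mol in electronic energy above the complex of the two partners at M06-2X/def2-TZVP//B3LYP-D3(BJ)/def2-SVP in the gas phase. With the Grimme treatment the same zero gives a barrier of 23.1 kcal/mol in free energy (low modes after Grimme, 1 atm) above the complex of the two partners at M06-2X/def2-TZVP//B3LYP-D3(BJ)/def2-SVP in the gas phase. At the level of the geometry, counted from the complex of the two partners the barrier in electronic energy at B3LYP-D3(BJ)/def2-SVP in the gas phase is 5.6 kcal/mol higher than counted from the separated molecules. One caution: in a basis of this size each partner borrows the other's basis functions once the two are close, which lowers the complex and the transition state by a few kcal/mol against the separated molecules (basis-set superposition).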